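Student: What has to happen in this step, `c1cc(ccc1[C@@H](N)C(=O)N[C@H]1[C@H]2CCC(=C([C@]([O-:3])(OCC(F)(F)F)[NH2+:5]CCC)N2C1=O)C(F)(F)F)O.[c:2]1(=[O:9])cccc[nH:6]1>>[C@H]1(C(N2C([C@]([OH:3])(OCC(F)(F)F)[NH:5]CCC)=C(C(F)(F)F)CC[C@H]12)=O)NC([C@H](N)c1ccc(O)cc1)=O.[OH:9][c:2]1[n:6]cccc1`?

Tutor: Begin with the bonds. O3-H6 forms and H5-O9 forms, while N5-H5 breaks and N6-H6 breaks. So two bonds form and two break, and all four are bonds to hydrogen. O9-C2 becomes single as well, going by the drawn structures. The drawing shows a proton relay via 2-pyridone which converts a zwitterionic tetrahedral adduct into the neutral form.

Now read the atoms around those bonds. In the substrate, N5 carries the propyl chain, H5 and a positive formal charge, and O3 carries a negative formal charge. Both sit on one tetrahedral carbon, which also bears the trifluoroethoxy group and a ring carbon. That ring carbon belongs to a six-membered ring fused to a four-membered ring, and its neighbour in the ring carries a trifluoromethyl group. In the pyridone, N6 holds H6 and is bonded to C2, and C2 holds O9. In the products, the former H6 is on O3, the former H5 is on O9, N6 has no hydrogen, and neither formal charge remains.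

So what does the transition state look like? Is H6 closer to N6 or to O3 there, and is H5 closer to N5 or to O9? How far has each of the four bonds changed?

Take the bonds that break. The calculation shows N5-H5 of length 1.04 Å at the path's start and an N6-H6 distance of 1.05 Å in the path's first minimum. At the transition state, N5-H5 at the saddle point, 1.11 Å, is shorter than N6-H6, 1.36 Å. For the new bonds at the transition state, H5-O9 at the transition state, 1.46 Å, is longer than O3-H6, 1.14 Å. In the products, the new bonds show O3-H6 at 0.99 Å at the path's product end and an H5-O9 distance of 1.00 Å at the product end.

A word on bond orders: the Wiberg bond orders come from GFN2-xTB. Around H6, the saddle point has a bond order of 0.51 for O3-H6 at the saddle point and a bond order of 0.35 for N6-H6. Around H5, it has a bond order of 0.21 for H5-O9 and a bond order of 0.67 for N5-H5. The carbon-oxygen bond of the pyridone shows a bond order of 1.36 for O9-C2.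

Student: What is the barrier, and where does the step finish?

Tutor: For the energies, barriers start from the starting minimum, as gas-phase free energy (298 K and 1 atm, Grimme's treatment of low modes), except where stated; at the reactant end the molecules lie together as a single complex. Both geometries and energies were taken from OrbMol v2 (a neural network potential). The calculation gives the step a barrier of 1.6 kcal/mol. Read from left to right, the step comes with a -2.0 kcal/mol reaction energy between the path's two minima, with the products still together as one complex. The barrier belongs to one initial conformer. The potential aims to copy ωB97M-V/def2-TZVPD. A shift fitted to DFT on similar steps lowered the energy of the saddle point by three tenths of a kcal/mol.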